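In `CC[C:5]([CH:2]=[CH2:3])=[N+:6]=[N-:1]>>CC[C:5]1=[CH:2][CH2:3][N:1]=[N:6]1`, the one bond that has to be made is C3-N1, and no pair of bonded atoms is parted. The step drawn here, read from left to right, is a 1,5-electrocyclisation of a vinyldiazo compound to a 3H-pyrazole. The reactant is an open chain with a formal positive charge on N6 and a formal negative charge on N1. Its C5 bears an ethyl group, the vinyl group of C2 and C3, and the diazo group, in which N6 is the inner nitrogen and N1 the terminal one. The product is a neutral five-membered ring. Its ring atoms, in order, are C5, C2, C3, N1 and N6, with the ethyl group on C5. Along with the new bond, C3-C2 drops to a single bond, C2-C5 rises to a double bond, and C5-N6 drops to a single bond. C3 is a methylene end with two hydrogens, C2 carries one hydrogen, and C5 carries none. N1 and N6 bear no hydrogen. All energies are electronic energies in the gas phase; one set of geometries, optimised at B3LYP-D3(BJ)/def2-SVP, serves both levels; by reaction energy is meant the difference between the reactant and the product, each at its lowest located minimum. From M06-2X/def2-TZVP to ωB97M-V/def2-TZVP this step's reaction energy goes from -12.1 kcal/mol to -16.1 kcal/mol: the reaction energy shifts by -4.0 kcal/mol. Among the 97 steps counted for this class, the shift has its median at -3.8 kcal/mol; -4.5 kcal/mol to -3.5 kcal/mol holds eight of ten; this step is among those counted and lies inside that span. Given a further step of the class, take 3.8 kcal/mol off the value at M06-2X/def2-TZVP, and the result estimates that step's reaction energy at ωB97M-V/def2-TZVP, with a margin of 0.7 kcal/mol, as far as that span reaches from the median; it is the shift's spread that the margin measures: how near either level comes to the true value is another matter. Worked on this step, -12.1 kcal/mol less 3.8 kcal/mol makes -15.9 kcal/mol, against -16.1 kcal/mol at ωB97M-V/def2-TZVP, 0.2 kcal/mol away, inside the margin.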